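`C=[C:6]([N:3]=[C:5](O)O)[NH2:1]`

Question: how high is the barrier for moving the amino group from C6 to C5 in `C=C(N)N=C(O)O`, and what does the transition state look like?

The forecaster could see the two drawn structures, the list of bonds that change, and the method to be used. It could see no energy, no length and no bond order from the calculation.

The structures themselves say this. In the reaction `C=[C:6]([N:3]=[C:5](O)O)[NH2:1]>>C=[C:6]=[N:3][C:5](O)(O)[NH2:1]` the amino nitrogen N1 sits on C6, and C6 is joined through N3 to C5, which carries two hydroxyl groups. C5-N1 forms and C6-N1 breaks. C5-N3 drops to a single bond, and C6-N3 rises to a double bond. The product is `C=[C:6]=[N:3][C:5]([NH2:1])(O)O`. The reacting atoms C6, N1, C5 and N3 make up a ring of four atoms at the transition state.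

The forecaster reasoned that a shift of a saturated group across three atoms through such a tight ring should be costly. It reasoned that N1 would have to span two carbons at once with poor orbital overlap. The forecaster thought that the two hydroxyl groups should make C5 receptive to the incoming nitrogen, and that the lone pair on N1 could help the shift along. The forecaster concluded that the barrier should be large, yet below what it assumed for shifts in pure hydrocarbons. The forecaster judged that the product would be the poorer arrangement, so it expected a late transition state. The forming bond was expected to be fairly short there, and the breaking bond was expected to be considerably stretched.

Now the geometry of the saddle point. The calculation gives 1.52 Å for C5-N1 and 1.84 Å for C6-N1 at the transition state. For reference, the calculation gives C6-N1 measuring 1.44 Å at the reactant end of the path and C5-N1 measuring 1.42 Å at the product end of the path.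

How far have the two bonds changed? A convention is needed here: by bond order is meant the Wiberg bond order in the IAO basis, by charge the IAO charge, at B3LYP-D3(BJ)/def2-SVP. The calculation gives a bond order of 0.86 for C5-N1 at the transition state and a bond order of 0.52 for C6-N1. By this count, C5-N1 has covered 83% of the way to its product bond order, and C6-N1 has covered 50% of the way to its product bond order. As for the sequence, along the path C5-N1 changes before C6-N1. On the form of the path, the path runs in two stages through a single transition state, with no minimum between them. The saddle point has a single imaginary frequency of 498i cm-1, and of the stretching of the two forming and breaking bonds in the imaginary mode, C6-N1 makes up 98%.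

Then the energies, with their convention: what follows is electronic energy at ωB97M-V/def2-TZVP on geometries from B3LYP-D3(BJ)/def2-SVP in the gas phase wherever nothing else is named, with each barrier counted from the minimum at the reactant end of the path. The calculation gives a 56.6 kcal/mol barrier in electronic energy above the minimum at the reactant end of the path at ωB97M-V/def2-TZVP//B3LYP-D3(BJ)/def2-SVP in the gas phase. It also gives a reaction energy of 22.8 kcal/mol in electronic energy between the minima at the two ends of the path at ωB97M-V/def2-TZVP//B3LYP-D3(BJ)/def2-SVP in the gas phase.

The verdicts go item by item. On the height: the blind forecast of 48.0 kcal/mol for the barrier in electronic energy above the minimum at the reactant end of the path at ωB97M-V/def2-TZVP//B3LYP-D3(BJ)/def2-SVP in the gas phase came out 8.6 kcal/mol too low. On the place of the saddle point: the blind forecast that the transition state would be late holds: the transition state is late. On the new bond: the blind forecast of 1.80 Å for C5-N1 at the transition state came out 0.28 Å too long. On the old bond: the forecast of 1.95 Å for C6-N1 came out 0.11 Å too long, which counts as a hit.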